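The 3-nitrophenyl member is drawn as `O=[N+]([O-])c1cccc([C@H:5]2[CH:2]=[CH:4][CH2:3][S@:1](=O)[O:9]2)c1>>O=[N+]([O-])c1cccc(/[CH:5]=[CH:2]/[CH:4]=[CH2:3])c1.O=[S:1]=[O:9]`, and the (trimethylsilyl)methyl member as `C[Si](C)(C)C[C@H:5]1[CH:2]=[CH:4][CH2:3][S@:1](=O)[O:9]1>>C[Si](C)(C)C/[CH:5]=[CH:2]/[CH:4]=[CH2:3].O=[S:1]=[O:9]`.

The pair shown is made of two reactions of a single class: each time, from left to right as drawn, a retro-hetero-Diels-Alder loss of sulfur dioxide from a sultine to a diene.

The two drawings differ at one place, the group on C5: a 3-nitrophenyl group in the 3-nitrophenyl member, a (trimethylsilyl)methyl group in the (trimethylsilyl)methyl member. On the left of each arrow stands one molecule, a six-membered ring running C5, C2, C4, C3, S1, O9 and back to C5, with a carbon-carbon double bond between C2 and C4 and a second oxygen on S1. On the right stand two molecules: an open-chain diene running C5, C2, C4, C3, and sulfur dioxide, made of S1, O9 and the oxygen that S1 already carried. Two bonds break, C3-S1 and C5-O9. C2-C5 rises to a double bond. C3-C4 rises to a double bond. C4-C2 drops to a single bond. O9-S1 rises to a double bond. The changed group sits directly on C5, an atom whose bonds change, on both sides of the arrow. In the 3-nitrophenyl member a carbon of the benzene ring is the atom joined to C5, and the nitro group stands further off, meta to that carbon. In the (trimethylsilyl)methyl member a methylene carbon is joined to C5, and the silicon with its three methyl groups stands further off, on that methylene carbon.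

Two reaction energies within 1.0 kcal/mol of each other are too close to call; otherwise the more negative one is named as the lower; neither the kind of energy nor the medium changes: each number is an electronic reaction energy in the gas phase; reactants and products keep the structures optimised at B3LYP-D3(BJ)/def2-SVP, at whichever level their energy is computed; for both members the reaction energy is taken between the separate, relaxed molecules of the two sides, right-hand side less left-hand side.

The 3-nitrophenyl member's reaction energy at B3LYP-D3(BJ)/def2-SVP amounts to 9.3 kcal/mol, the (trimethylsilyl)methyl member's to 14.4 kcal/mol: a difference of 5.1 kcal/mol, and the 3-nitrophenyl member lies lower.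

At ωB97M-V/def2-TZVP the 3-nitrophenyl member shows a reaction energy of 6.1 kcal/mol, the (trimethylsilyl)methyl member one of 8.3 kcal/mol; the two differ by 2.2 kcal/mol, with the 3-nitrophenyl member the lower.

On paper, the (trimethylsilyl)methyl member's reaction forwards and the 3-nitrophenyl member's backwards add up to an exchange, whose energy is the (trimethylsilyl)methyl member's reaction energy less the 3-nitrophenyl member's.

The step from B3LYP-D3(BJ)/def2-SVP to ωB97M-V/def2-TZVP changes the reaction energy of the 3-nitrophenyl member by -3.2 kcal/mol and that of the (trimethylsilyl)methyl member by -6.1 kcal/mol; the difference reads +5.1 kcal/mol at B3LYP-D3(BJ)/def2-SVP and +2.2 kcal/mol at ωB97M-V/def2-TZVP and so changes by 2.9 kcal/mol.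

Within the class (306 counted pairs from 266 reactions), a reaction energy shifts by 5.8 kcal/mol in the median, a difference by 0.4 kcal/mol (sizes only); eight in ten differences change by 1.4 kcal/mol at most; a lower member is named at B3LYP-D3(BJ)/def2-SVP in 159 pairs; at ωB97M-V/def2-TZVP that member stays lower in 123, gives way in none, and the call is too close in 36; this pair is one of the pairs counted for the class.

For a pair of the class that was not counted, no correction is applied: the difference at B3LYP-D3(BJ)/def2-SVP is taken over at ωB97M-V/def2-TZVP, and eight times out of ten that misses by 1.4 kcal/mol or less; of the 159 ranked pairs the ranking survives in 123; one reaction energy alone shifts by 5.8 kcal/mol in the median, at least double the 0.4 kcal/mol of a difference; the counts compare one setting with the other and give no verdict on either level.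

In this pair the difference changes by 2.9 kcal/mol, outside the rule's 1.4 kcal/mol; and the 3-nitrophenyl member keeps the lower reaction energy from B3LYP-D3(BJ)/def2-SVP to ωB97M-V/def2-TZVP.

How often such an estimate holds was counted on some computed cases of the class; for further cases it may hold less often.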